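The drawn reaction is `C[N+:6](=[CH2:9])[N-:1]C(=O)C(F)(F)F.C[C:3]#[C:4]C(F)(F)F>>C[N:6]1[CH2:9][C:4](C(F)(F)F)=[C:3](C)[N:1]1C(=O)C(F)(F)F`. In the first molecule, N1 carries the formal negative charge and a trifluoroacetyl group, N6 carries the formal positive charge and a methyl group, and C9 is a methylene end double-bonded to N6. In the second molecule, the triple bond links C3, which bears a methyl group, to C4, which bears a trifluoromethyl group. As drawn, from left to right, this step is a 1,3-dipolar cycloaddition of an azomethine imine to an alkyne. Partner A is `[CH2:9]=[N+:6](C)[N-:1]C(=O)C(F)(F)F`, which bears N1, N6 and C9, and partner B is `C[C:3]#[C:4]C(F)(F)F`, which bears C3 and C4. Two bonds form, C9-C4 and N1-C3. C9-N6 drops to a single bond, and the triple bond C4-C3 becomes a double bond. The product `CC1=C(C(F)(F)F)CN(C)N1C(=O)C(F)(F)F` holds a five-membered ring. By bond order is meant the Wiberg bond order in the IAO basis, by charge the IAO charge, at B3LYP-D3(BJ)/def2-SVP.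

From the structures the forecaster reasoned that the trifluoroacetyl group would draw electron density out of N1 and make it a poor nucleophile. The forecaster mistakenly held that C9 should keep the larger share of the occupied frontier density of partner A; in an azomethine imine that share lies on the terminal nitrogen, here N1. The forecaster judged partner B electron-poor because of its trifluoromethyl group. On the forecaster's premises, donation from C9 into the alkyne should be the main interaction. The forecaster expected C9-C4 to be further along than N1-C3 by bond order at the transition state. Both partners were thought to be deactivated toward each other by their electron-withdrawing groups. The forecaster expected costs from bending the substituents of the alkyne out of line and from N1 losing its conjugation with the carbonyl. The forecaster reasoned that these costs would set the height of the barrier. The forecaster assumed that N1-C3 would stay longer than C9-C4 at the transition state.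

The optimised transition state has 2.30 Å for C9-C4 and 2.37 Å for N1-C3 at the transition state, with a single imaginary frequency of 278i cm-1. The blind forecast of 2.20 Å for C9-C4 at the transition state proved 0.10 Å too short, which counts as a hit. The forecast of 2.45 Å for N1-C3 proved 0.08 Å too long, which counts as a hit. How far have the two bonds come? The structure carries a C9-C4 bond order of 0.25 and an N1-C3 bond order of 0.20. C9-C4 has covered 24% of the way to its product bond order, and N1-C3 has covered 18% of the way to its product bond order. The calculation assigns a synchronicity of 0.86 at the transition state. The blind forecast that C9-C4 would be further along than N1-C3 at the transition state has the numbers leaning in its favour: they put C9-C4 ahead, though not by enough on every measure for a firm call. Where does this point lie on the path? The two forming bonds have made 21% of their change in bond order on average at the transition state, and the saddle point is early. The path has a single stage.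

Which partner gives electrons? Partner A has given up 0.04 e of charge at the transition state, and partner B has taken up 0.04 e of charge at the transition state. The next question concerns energy. Energies are given in electronic energy at B3LYP-D3(BJ)/def2-TZVP//B3LYP-D3(BJ)/def2-SVP in the gas phase and a barrier is counted from the separated molecules, unless something else is named. Bending each partner into shape has its price: the electronic distortion energy of partner B at B3LYP-D3(BJ)/def2-SVP in the gas phase, 7.9 kcal/mol, is smaller than that of partner A, 19.4 kcal/mol. Against this cost stands an electronic interaction energy of -21.3 kcal/mol between the two distorted partners at the transition state at B3LYP-D3(BJ)/def2-SVP in the gas phase. For the height of the path, the calculation gives a barrier that comes to 10.9 kcal/mol above the separated molecules, in electronic energy at B3LYP-D3(BJ)/def2-TZVP//B3LYP-D3(BJ)/def2-SVP in the gas phase. The blind forecast of 17.0 kcal/mol for the barrier in electronic energy above the separated molecules at B3LYP-D3(BJ)/def2-TZVP//B3LYP-D3(BJ)/def2-SVP in the gas phase proved 6.1 kcal/mol too high. Beyond the saddle point, the path ends in the product with a -54.0 kcal/mol reaction energy between the separate, relaxed molecules of the two sides, in electronic energy at B3LYP-D3(BJ)/def2-TZVP//B3LYP-D3(BJ)/def2-SVP in the gas phase.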